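How high is the barrier here? We begin at the drawing.

`[H]/N=C(\N)c1cc[c:3]([C:1](=[O:2])[N:6]2[C@H:4](CC(=O)N3CCC(CC(=O)O)CC3)CC[CH2:7]2)[cH:5]c1`

A benzene ring carries an amidine group at one end and the carbonyl C1-O2 at the other. C1 is bonded to C3 of that ring and to N6 of a pyrrolidine ring. Beside N6 sit C4, which bears a side chain ending in a piperidine with an acetic acid arm, and C7, which bears none. The moving part is C1-N6.

The motion is a rotation around the carbon-nitrogen bond in a tertiary amide. We follow it from one drawn form to the other. Both geometries and energies were obtained with OrbMol v2, which is a neural network potential.

Looking at the drawing alone, the forecaster reasoned that turning C1-N6 would break the overlap between the lone pair of N6 and the carbonyl. The pyrrolidine nitrogen, a good donor, seemed to hold a fairly strong amide bond and raise the barrier, while the aryl ring, competing for the carbonyl, seemed to weaken that bond and lower it. The amidine, withdrawing electrons slightly, was thought to push the barrier up a little. With no surroundings to stabilise the polar starting form, the forecaster brought the barrier down, then trimmed it further for steric strain from the ring through C3 and C5 that the top of the barrier partly relieved. The starting form looked less crowded, since O2 seemed smaller than the twisted aryl ring beside which C4 and its side chain would end up. Dispersion contact between the side-chain amide and the ring promised to recover part of that cost, leaving the final form only slightly higher. At the top of the barrier, the forecaster pictured N6 turning pyramidal and the bond stretching almost to a single-bond length.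

The potential mimics ωB97M-V in def2-TZVPD. The side of O2 is held by C4 in the starting form and by C7 in the final form. Values are gas-phase electronic energy, counted from the starting form, unless noted. We read a barrier of 13.7 kcal/mol in electronic energy, alongside a barrier of 14.4 kcal/mol in free energy at 298 K, Grimme's treatment of low modes. The path was followed from a single starting conformer. The forecast of 15.0 kcal/mol for the barrier in electronic energy came out 1.3 kcal/mol too high. We also write down 12.3 kcal/mol in electronic energy for the reverse step. The second minimum sits 1.4 kcal/mol above the first in electronic energy. In free energy at 298 K, the end minus the start is 1.7 kcal/mol. For end minus start in electronic energy the guess stood at 0.9 kcal/mol, 0.5 kcal/mol too low. Just one of the two paths over the top was calculated.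

Now we sketch the geometry on the board. In the starting form C1-N6 is 1.35 Å, at the top of the barrier 1.44 Å, in the final form 1.36 Å. For the axis at the transition state the guess, 1.44 Å, equals what was computed. The total of the bond angles around N6 moves from 360° through about 335° at the top of the barrier to 360°. The dihedral angle O2-C1-N6-C7 goes from about 170° through 49° at the top of the barrier to about -5°. The torsion angle O2-C1-N6-C4 is about -5° in the starting form, -74° at the top of the barrier and about 170° in the final form. At the top of the barrier C4 and C7 straddle the carbonyl plane and lean toward O2. C1-O2 goes from 1.23 Å in the starting form to 1.21 Å at the top of the barrier and to 1.22 Å in the final form. C1-C3 reads 1.49 Å at the top of the barrier, against 1.50 Å in the starting form and 1.50 Å in the final form. A turn about C3-C1 comes with the motion. The departure from flat about C3-C1 is about 55° in the starting form, about 15° at the top of the barrier and about 65° in the final form.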